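Two molecules stand on the left of `FC(F)[CH2:8][OH:4].CC(C)OC[CH:6]=[O:7]>>FC(F)[CH:8]=[O:4].CC(C)OC[CH2:6][OH:7]`. In the first, C8 carries the oxygen O4 with its hydrogen H4, the hydrogen H8 and a difluoromethyl group. In the second, the carbonyl carbon C6 bears the oxygen O7 and is joined to a methylene group, which in turn carries an isopropoxy group. On the right of the arrow, C8 is a carbonyl carbon that still bears the difluoromethyl group, and C6 carries the former H8 and the hydroxyl oxygen O7 with the former H4.

As drawn, from left to right, this step is an uncatalysed transfer of two hydrogens from an alcohol to a carbonyl group.

Reading the two sides against each other, H8-C8 and O4-H4 break, while H8-C6 and H4-O7 form. C8-O4 rises to a double bond and C6-O7 drops to a single bond. The saddle point and the minima on both sides were optimised at B3LYP-D3(BJ)/def2-SVP in the gas phase, and every other level named here is a single point on those geometries. How high is the barrier to this transfer? How far does that number differ from level to level on one set of structures? And what separates the two sides in energy at each level?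

The setting, unless another is named: electronic energy, B3LYP-D3(BJ)/def2-SVP, the gas phase, with a barrier measured from the separated molecules. For the barrier, the calculation yields a barrier that comes to 18.9 kcal/mol above the separated molecules, in electronic energy at B3LYP-D3(BJ)/def2-SVP in the gas phase. A first single point returns a barrier that comes to 24.2 kcal/mol above the separated molecules, in electronic energy at B3LYP/def2-SVP//B3LYP-D3(BJ)/def2-SVP in the gas phase. A second brings a barrier that comes to 22.1 kcal/mol above the separated molecules, in electronic energy at B3LYP-D3(BJ)/6-31G(d)//B3LYP-D3(BJ)/def2-SVP in the gas phase. The third single point has a barrier that comes to 29.0 kcal/mol above the separated molecules, in electronic energy at M06-2X/6-311+G(d,p)//B3LYP-D3(BJ)/def2-SVP in the gas phase. The fourth closes the series with a barrier that comes to 28.8 kcal/mol above the separated molecules, in electronic energy at M06-2X/def2-TZVP//B3LYP-D3(BJ)/def2-SVP in the gas phase.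

Now the two sides of the reaction, in the same order. The optimised structures give a reaction energy that comes to 4.3 kcal/mol between the separate, relaxed molecules of the two sides, in electronic energy at B3LYP-D3(BJ)/def2-SVP in the gas phase. The first single point returns a reaction energy that comes to 4.2 kcal/mol between the separate, relaxed molecules of the two sides, in electronic energy at B3LYP/def2-SVP//B3LYP-D3(BJ)/def2-SVP in the gas phase. The second brings a reaction energy that comes to 4.2 kcal/mol between the separate, relaxed molecules of the two sides, in electronic energy at B3LYP-D3(BJ)/6-31G(d)//B3LYP-D3(BJ)/def2-SVP in the gas phase. The third has a reaction energy that comes to 4.7 kcal/mol between the separate, relaxed molecules of the two sides, in electronic energy at M06-2X/6-311+G(d,p)//B3LYP-D3(BJ)/def2-SVP in the gas phase. The fourth yields a reaction energy that comes to 4.6 kcal/mol between the separate, relaxed molecules of the two sides, in electronic energy at M06-2X/def2-TZVP//B3LYP-D3(BJ)/def2-SVP in the gas phase.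

What, then, is the shift of each barrier against the level of the optimisation? Taking the single points in their order, going from B3LYP-D3(BJ)/def2-SVP to B3LYP/def2-SVP//B3LYP-D3(BJ)/def2-SVP, in electronic energy in the gas phase, raises the barrier, counted from the separated molecules, by 5.3 kcal/mol. For the second of them, going from B3LYP-D3(BJ)/def2-SVP to B3LYP-D3(BJ)/6-31G(d)//B3LYP-D3(BJ)/def2-SVP, in electronic energy in the gas phase, raises the barrier, counted from the separated molecules, by 3.2 kcal/mol. For the third, going from B3LYP-D3(BJ)/def2-SVP to M06-2X/6-311+G(d,p)//B3LYP-D3(BJ)/def2-SVP, in electronic energy in the gas phase, raises the barrier, counted from the separated molecules, by 10.1 kcal/mol. For the fourth, going from B3LYP-D3(BJ)/def2-SVP to M06-2X/def2-TZVP//B3LYP-D3(BJ)/def2-SVP, in electronic energy in the gas phase, raises the barrier, counted from the separated molecules, by 9.9 kcal/mol.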